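How high is the barrier of the step `[CH3:4][OH:5].COCC[CH:6]=[O:8]>>[CH2:4]=[O:5].COCC[CH2:6][OH:8]` at each level of theory applied to its optimised structures, and how far does each figure lie from the value at the level of the geometry?

Two bonds form, H4-C6 and H5-O8, and two break, H4-C4 and O5-H5. C4-O5 rises to a double bond, and C6-O8 drops to a single bond. H4 therefore passes from carbon to carbon, and H5 passes from oxygen to oxygen. On the left, `[CH3:4][OH:5]` supplies C4, O5 and both moving hydrogens, while `COCC[CH:6]=[O:8]` supplies C6 and O8 at the end of its chain. The methoxy group and the two methylene carbons of that chain carry no label, so no bond there is drawn as changing. On the right stand `C=O` and `COCCCO`. As drawn, from left to right, this step is an uncatalysed transfer of two hydrogens from an alcohol to a carbonyl group.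

The saddle point and the minima on both sides were optimised at B3LYP-D3(BJ)/def2-SVP. Two questions are open. What does the step cost at the level where its structures were found? What do other levels give for those same structures? The setting, unless another is named: electronic energy, B3LYP-D3(BJ)/def2-SVP, the gas phase, with a barrier measured from the separated molecules. For the first question, the calculation finds a barrier of 21.9 kcal/mol at B3LYP-D3(BJ)/def2-SVP in the gas phase, in electronic energy, above the separated molecules.

The further levels are taken by name, one functional after another and, within each, one basis set after another. The opening single point brings a barrier of 30.4 kcal/mol at B3LYP/6-31G(d)//B3LYP-D3(BJ)/def2-SVP in the gas phase, in electronic energy, above the separated molecules. Next comes a barrier of 27.2 kcal/mol at B3LYP-D3(BJ)/def2-TZVP//B3LYP-D3(BJ)/def2-SVP in the gas phase, in electronic energy, above the separated molecules. The other functional enters with a barrier of 28.6 kcal/mol at M06-2X/6-31G(d)//B3LYP-D3(BJ)/def2-SVP in the gas phase, in electronic energy, above the separated molecules. Its second basis set brings a barrier of 30.0 kcal/mol at M06-2X/6-311+G(d,p)//B3LYP-D3(BJ)/def2-SVP in the gas phase, in electronic energy, above the separated molecules.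

Now the two sides of the equation: how do the separate molecules on the right stand against those on the left? The geometry's own level yields a 1.6 kcal/mol reaction energy at B3LYP-D3(BJ)/def2-SVP in the gas phase, in electronic energy, between the separate, relaxed molecules of the two sides. The single points, in the same sequence, begin with a 3.3 kcal/mol reaction energy at B3LYP/6-31G(d)//B3LYP-D3(BJ)/def2-SVP in the gas phase, in electronic energy, between the separate, relaxed molecules of the two sides. Next comes a 3.6 kcal/mol reaction energy at B3LYP-D3(BJ)/def2-TZVP//B3LYP-D3(BJ)/def2-SVP in the gas phase, in electronic energy, between the separate, relaxed molecules of the two sides. The other functional enters with a 2.3 kcal/mol reaction energy at M06-2X/6-31G(d)//B3LYP-D3(BJ)/def2-SVP in the gas phase, in electronic energy, between the separate, relaxed molecules of the two sides. Its second basis set brings a 2.7 kcal/mol reaction energy at M06-2X/6-311+G(d,p)//B3LYP-D3(BJ)/def2-SVP in the gas phase, in electronic energy, between the separate, relaxed molecules of the two sides.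

What remains is the shift for each, taken once more in the same sequence. To begin, going from B3LYP-D3(BJ)/def2-SVP to B3LYP/6-31G(d)//B3LYP-D3(BJ)/def2-SVP, in electronic energy in the gas phase, raises the barrier, counted from the separated molecules, by 8.5 kcal/mol. Next, going from B3LYP-D3(BJ)/def2-SVP to B3LYP-D3(BJ)/def2-TZVP//B3LYP-D3(BJ)/def2-SVP, in electronic energy in the gas phase, raises the barrier, counted from the separated molecules, by 5.3 kcal/mol. With the other functional, going from B3LYP-D3(BJ)/def2-SVP to M06-2X/6-31G(d)//B3LYP-D3(BJ)/def2-SVP, in electronic energy in the gas phase, raises the barrier, counted from the separated molecules, by 6.7 kcal/mol. Finally, going from B3LYP-D3(BJ)/def2-SVP to M06-2X/6-311+G(d,p)//B3LYP-D3(BJ)/def2-SVP, in electronic energy in the gas phase, raises the barrier, counted from the separated molecules, by 8.1 kcal/mol.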